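`O=[C:3]1[CH:1]=[CH:6][C@@:4]1(F)C1CC1`

Let us put the two structures on the board and read them slowly before anyone says a word about energy. C4 carries a fluorine and a cyclopropyl group. Its neighbour C3 is the carbonyl carbon, and C1 and C6 are the two ring carbons joined by the double bond, each with one hydrogen. Here is the step as drawn: `O=[C:3]1[CH:1]=[CH:6][C@@:4]1(F)C1CC1>>O=[C:3]=[CH:1]/[CH:6]=[C:4](/F)C1CC1`.

The reactant is a four-membered ring with a three-membered ring hanging from it. On the right-hand side only the three-membered ring is left. C3-C4 breaks, so the four-membered ring opens. C3-C1 rises to a double bond, C6-C4 rises to a double bond, and C1-C6 drops to a single bond. Let us count neighbours as a check. On the left C3 has three, the oxygen, C1 and C4; on the right it has two, the oxygen and C1. C4 goes from four neighbours to three, and it keeps the fluorine and the cyclopropyl group throughout. What we now have on the right is a chain of heavy atoms running from the oxygen through C3, C1 and C6 to C4.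

The step drawn here, read from left to right, is an electrocyclic ring opening of a cyclobutenone to a vinylketene.

What should this ring do, judged from the drawing alone? The forecaster reasoned that opening the ring and forming a conjugated ketene would make the step run downhill overall. It reasoned that a downhill step would pull the transition state toward the reactant side. The forecaster expected C3-C4 to be a weak and polarized bond. In the forecaster's view the fluorine and the cyclopropyl group should act as donors and bring the barrier below that of the bare ring. The forecaster expected the transition state to come before the midpoint with C3-C4 only partly stretched. It reasoned that bond breaking, the shift of the pi bonds and ketene formation would run smoothly in a single continuous stage through one saddle point.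

That leaves three questions for the calculation: how high the saddle point stands, where it lies along the path, and what shape the path has. We need our conventions on the board before we answer any of them. For all that comes, unless something else is named, an energy here is an electronic energy at B3LYP-D3(BJ)/def2-SVP in the gas phase, and a barrier is counted from the minimum at the reactant end of the path. Likewise, charges are IAO charges and bond orders are Wiberg bond orders in the IAO basis.

Now we walk the path from the reactant end, one spot at a time, reading the energy with the length and bond order beside it. The bond to keep our eyes on is C3-C4, the one bond drawn as breaking.

On the way up, at 23% of the stretch of the path in which the bonds change the electronic energy at B3LYP-D3(BJ)/def2-SVP in the gas phase is 10.7 kcal/mol above the minimum at the reactant end of the path, with C3-C4 at 1.74 Å (bond order 0.77).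

Where along the path does the top come? The transition state comes at 63% of the stretch of the path in which the bonds change. And the bond we are following? C3-C4 reaches half of its change at 58% of that stretch.

How high is that saddle point? The calculation finds a barrier of 24.6 kcal/mol in electronic energy above the minimum at the reactant end of the path at B3LYP-D3(BJ)/def2-SVP in the gas phase. Right beside it stands a barrier of 28.5 kcal/mol in electronic energy above the minimum at the reactant end of the path at ωB97M-V/def2-TZVP//B3LYP-D3(BJ)/def2-SVP in the gas phase.

The blind forecast of 27.0 kcal/mol for the barrier in electronic energy above the minimum at the reactant end of the path at B3LYP-D3(BJ)/def2-SVP in the gas phase lies 2.4 kcal/mol over the calculated value.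

As for its place along the path, the blind forecast that the transition state would be early does not hold: judged by how far the bond changes have come, the transition state is central.

The profile as a whole: the forecast that the path would run in one stage holds: the path runs in one stage.

Now we step past the saddle point and look at our bond once more, at the last spot we will read on this board.

At 96% of the stretch of the path in which the bonds change the electronic energy at B3LYP-D3(BJ)/def2-SVP in the gas phase is 13.8 kcal/mol above the minimum at the reactant end of the path, with C3-C4 at 2.42 Å (bond order 0.11). The point at 96% of that stretch is not the path's end: its energy stands 21.3 kcal/mol above the minimum at the product end of the path. For the whole step the calculation gives a reaction energy of -7.5 kcal/mol in electronic energy between the minima at the two ends of the path at B3LYP-D3(BJ)/def2-SVP in the gas phase.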